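I am given a dipole and an alkene with four paths between them: how do the paths differ, and what barrier does each one have?

Start with the structures, which all four paths share. One molecule is the dipole `CC[N+:2](=[CH2:3])[O-:5]`: C3 is a methylene end doubly bonded to N2, N2 carries the ethyl group and a positive formal charge, and O5 sits on N2 with a negative formal charge. The other is the alkene `CC(C)/[CH:1]=[CH:9]\C`: C1 carries the isopropyl group, C9 carries the methyl group, and C1 and C9 share the double bond.

The dipole has two ends, C3 and O5, and the alkene has two carbons, C1 and C9. Each path joins end to carbon, and there are two ways to pair them. If C9 goes to C3, then C1 goes to O5: `CC[N+:2](=[CH2:3])[O-:5].CC(C)/[CH:1]=[CH:9]\C>>CC[N:2]1[CH2:3][C@@H:9](C)[C@@H:1](C(C)C)[O:5]1`. That pairing is the one called methyl-bearing carbon at carbon. If C9 goes to O5, then C1 goes to C3: `CC[N+:2](=[CH2:3])[O-:5].CC(C)/[CH:1]=[CH:9]\C>>CC[N:2]1[CH2:3][C@@H:1](C(C)C)[C@@H:9](C)[O:5]1`. That one is called methyl-bearing carbon at oxygen. In either pairing two bonds form, one carbon-carbon and one carbon-oxygen, and N2, C3, O5 and the two alkene carbons end up in a ring of five atoms. C3-N2 drops to a single bond, and C9-C1 drops to a single bond. Each pairing then comes in two shapes of the transition state, exo and endo, with the methyl group as the reference on the alkene. Two pairings and two shapes make four paths, all from the same separated molecules.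

We will need bond orders for what comes next, and the bond orders are of Wiberg's kind, in the IAO basis, at B3LYP-D3(BJ)/def2-SVP. Now the open questions. At each transition state, how long are the two forming bonds, and how far have they come? How high is each barrier? Which path does the calculation favour, and by how much? And what of the reaction energies?

Take the exo methyl-bearing carbon at carbon path. The forming bonds are C3-C9 and O5-C1, and the optimised structure has C3-C9 at 2.14 Å and O5-C1 at 2.19 Å at the transition state of the exo methyl-bearing carbon at carbon path. On average the two forming bonds stand at 37% of their change in bond order, with a synchronicity of 0.90 at the transition state of the exo methyl-bearing carbon at carbon path.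

Keep the pairing and change the shape, and you come to the endo methyl-bearing carbon at carbon path. The same two bonds are forming there, and the computed structure shows C3-C9 at 2.13 Å and O5-C1 at 2.19 Å at the transition state of the endo methyl-bearing carbon at carbon path. On average the two forming bonds stand at 38% of their change in bond order, with a synchronicity of 0.89 at the transition state of the endo methyl-bearing carbon at carbon path.

Now switch the pairing. On the exo methyl-bearing carbon at oxygen path the forming bonds are C3-C1 and O5-C9, and the optimised structure has C3-C1 at 2.19 Å and O5-C9 at 2.15 Å at the transition state of the exo methyl-bearing carbon at oxygen path. On average the two forming bonds stand at 37% of their change in bond order, with a synchronicity of 0.93 at the transition state of the exo methyl-bearing carbon at oxygen path.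

The endo methyl-bearing carbon at oxygen path forms those same two bonds, and its computed structure shows C3-C1 at 2.17 Å and O5-C9 at 2.12 Å at the transition state of the endo methyl-bearing carbon at oxygen path. On average the two forming bonds stand at 39% of their change in bond order, with a synchronicity of 0.92 at the transition state of the endo methyl-bearing carbon at oxygen path. As for the place of the transition states on the path, the transition state is early in all four paths.

Now the energies, and a word on how they are counted: energies are given in electronic energy at ωB97M-V/def2-TZVP//B3LYP-D3(BJ)/def2-SVP in the gas phase and a barrier is counted from the separated molecules, unless something else is named. In rising order of the barrier in electronic energy above the separated molecules at ωB97M-V/def2-TZVP//B3LYP-D3(BJ)/def2-SVP in the gas phase: the exo methyl-bearing carbon at carbon path, 12.5 kcal/mol; the exo methyl-bearing carbon at oxygen path, 13.8 kcal/mol; the endo methyl-bearing carbon at carbon path, 15.0 kcal/mol, and the endo methyl-bearing carbon at oxygen path, 15.5 kcal/mol, about the same. For the two exo paths, the exo methyl-bearing carbon at carbon path is favoured over the exo methyl-bearing carbon at oxygen path, of the paths computed, and the barrier in electronic energy above the separated molecules at ωB97M-V/def2-TZVP//B3LYP-D3(BJ)/def2-SVP in the gas phase of the exo methyl-bearing carbon at carbon path lies 1.3 kcal/mol below that of the exo methyl-bearing carbon at oxygen path. Within the pairing at carbon, the barrier in electronic energy above the separated molecules at ωB97M-V/def2-TZVP//B3LYP-D3(BJ)/def2-SVP in the gas phase of the exo methyl-bearing carbon at carbon path lies 2.5 kcal/mol below that of the endo methyl-bearing carbon at carbon path. Across all four, the calculation has a range of 3.0 kcal/mol between the lowest and the highest value of the barrier in electronic energy above the separated molecules at ωB97M-V/def2-TZVP//B3LYP-D3(BJ)/def2-SVP in the gas phase in the series.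

For the pairing at carbon, the calculation has a barrier of 7.2 kcal/mol in electronic energy above the separated molecules at B3LYP-D3(BJ)/def2-SVP in the gas phase on the exo methyl-bearing carbon at carbon path and a barrier of 9.0 kcal/mol in electronic energy above the separated molecules at B3LYP-D3(BJ)/def2-SVP in the gas phase on the endo methyl-bearing carbon at carbon path. For the pairing at oxygen, it has a barrier of 9.1 kcal/mol in electronic energy above the separated molecules at B3LYP-D3(BJ)/def2-SVP in the gas phase on the exo methyl-bearing carbon at oxygen path and a barrier of 9.9 kcal/mol in electronic energy above the separated molecules at B3LYP-D3(BJ)/def2-SVP in the gas phase on the endo methyl-bearing carbon at oxygen path.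

Now the reaction energies. In rising order of the reaction energy in electronic energy between the separate, relaxed molecules of the two sides at ωB97M-V/def2-TZVP//B3LYP-D3(BJ)/def2-SVP in the gas phase: the endo methyl-bearing carbon at carbon path, -36.0 kcal/mol, and the exo methyl-bearing carbon at carbon path, -35.6 kcal/mol, about the same; the endo methyl-bearing carbon at oxygen path, -34.4 kcal/mol, and the exo methyl-bearing carbon at oxygen path, -34.4 kcal/mol, about the same. Does the reaction energy go along with the barrier here? Among the four paths, in two of the three pairs that differ in both, the lower barrier in electronic energy above the separated molecules at ωB97M-V/def2-TZVP//B3LYP-D3(BJ)/def2-SVP in the gas phase goes with the lower reaction energy between the separate, relaxed molecules of the two sides, in the other one with the higher: the two do not go one way together; in two further pairs the barrier differs though the reaction energy does not.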